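What sits at the reacting atoms can be read straight off the drawing: `C=[CH:3][C@H:9](O)[C:6](=C)[NH:5]N>>C=[C:6]=[CH:9]O.C=[CH:3][NH:5]N`. The steps of one class all share one pattern of changing bonds between the same elements; in this step a carbon-nitrogen bond forms, a carbon-carbon bond breaks, a carbon-nitrogen bond breaks and a carbon-carbon single bond becomes a double bond; the members are steps that start from one molecule, taken from two public data sets and computed anew. The sorting looks at the changing bonds and at which of them share an atom, at nothing beyond in the molecule; the members hold up to 10 non-hydrogen atoms.

The reactant is an open chain with one stereocentre, C9, which carries a hydroxyl group and a hydrogen. On one side of C9 stands C3, the inner carbon of a vinyl group; on the other stands C6, which carries a methylene end through a double bond. C6 also holds N5, and N5 bears one hydrogen and an amino group, the two nitrogens forming a hydrazine unit. All the changes lie among C3, C9, C6 and N5: N5-C3 forms, C9-C3 breaks, N5-C6 breaks, and C9-C6 rises to a double bond. At the saddle point these reacting atoms form a ring of four atoms. Two molecules result. The allene `C=[C:6]=[CH:9]O` has its hydroxyl group on C9, which is no longer a stereocentre, and C6 now bears two double bonds. The vinyl hydrazine `C=[CH:3][NH:5]N` has the vinyl group on N5, beside the amino group.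

In this class one molecule passes through the saddle point; level, geometries and harmonic frequencies: B3LYP-D3(BJ)/def2-SVP, gas phase; both barriers count from the minimum at the reactant end of the path. Zero-point energy is what a molecule's vibrations keep at absolute zero; a barrier takes in its change from starting point to saddle point. For this step the calculation gives 80.6 kcal/mol in electronic energy and 78.5 kcal/mol with zero-point energy: its correction is -2.1 kcal/mol. -2.6 kcal/mol is the median correction over 387 of the class's steps, and -3.4 kcal/mol to -1.6 kcal/mol holds four in five of them; the step told here lies inside that range. Taking 2.6 kcal/mol off the electronic barrier of each of these steps gave the one with zero-point energy to within 1.0 kcal/mol in at least four cases in five: the margin to keep. Here: 78.0 kcal/mol with the median correction, 78.5 kcal/mol by the calculation: 0.5 kcal/mol apart, inside the margin.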